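The starting compound `CC[C:7](=[O:9])[CH:8](O)[OH:6]` carries an ethyl group on the ketone carbon C7, whose double-bonded oxygen is O9. Next to C7 stands C8, which bears two hydroxyl groups and the hydrogen H8; one of these hydroxyl groups is O6 with its hydrogen H6, and the other takes no part. The product `CC[CH:7]([OH:9])[C:8](=[O:6])O` has the ethyl group where it was, but C7 is now a carbinol carbon and C8 the carbon of a carboxylic acid group. With labels the step reads `CC[C:7](=[O:9])[CH:8](O)[OH:6]>>CC[CH:7]([OH:9])[C:8](O)=[O:6]`.

Reading the two drawings against each other fixes what has to happen. C8-H8 breaks and C7-H8 forms, so that a hydrogen passes between neighbouring carbons. O6-H6 breaks and O9-H6 forms, so that a second hydrogen passes between the two oxygens. C8-O6 rises to a double bond, and C7-O9 drops to a single bond. At the saddle point the reacting atoms form a ring of six atoms. The saddle point and the minima on both sides of it were optimised at B3LYP-D3(BJ)/def2-SVP in the gas phase; each further level enters as a single point on those structures.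

Two things are open. How high is the barrier of this double hydrogen shift at the level of the geometries? And what number does each of the other levels assign to it? One convention is needed beforehand: unless something else is named, an energy here is an electronic energy at B3LYP-D3(BJ)/def2-SVP in the gas phase, and a barrier is counted from the minimum at the reactant end of the path.

For the barrier, on the geometries optimised at B3LYP-D3(BJ)/def2-SVP, the saddle point's and those of the minima on both sides, the barrier in electronic energy above the minimum at the reactant end of the path in the gas phase comes to 39.8 kcal/mol at B3LYP-D3(BJ)/def2-SVP, 39.8 kcal/mol at B3LYP/def2-SVP, 43.7 kcal/mol at M06-2X/def2-TZVP and 42.2 kcal/mol at ωB97M-V/def2-TZVP.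

The reaction energies form a separate matter. The geometries' own level yields a reaction energy in electronic energy between the minima at the two ends of the path at B3LYP-D3(BJ)/def2-SVP in the gas phase that comes to -14.9 kcal/mol. Leaving out the dispersion term, the single points give a reaction energy in electronic energy between the minima at the two ends of the path at B3LYP/def2-SVP//B3LYP-D3(BJ)/def2-SVP in the gas phase that comes to -14.9 kcal/mol. The next level in the series furnishes a reaction energy in electronic energy between the minima at the two ends of the path at M06-2X/def2-TZVP//B3LYP-D3(BJ)/def2-SVP in the gas phase that comes to -14.0 kcal/mol. The remaining one returns a reaction energy in electronic energy between the minima at the two ends of the path at ωB97M-V/def2-TZVP//B3LYP-D3(BJ)/def2-SVP in the gas phase that comes to -14.3 kcal/mol.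

What remains is each difference in the barrier, referred to the level of the geometries and taken in the order used above. For the dispersion correction, at B3LYP-D3(BJ)/def2-SVP, in electronic energy, the D3(BJ) dispersion term moves the barrier, counted from the minimum at the reactant end of the path, by 0.0 kcal/mol, which counts as about the same. Next in order, set against B3LYP-D3(BJ)/def2-SVP, M06-2X/def2-TZVP//B3LYP-D3(BJ)/def2-SVP raises the barrier, counted from the minimum at the reactant end of the path, by 4.0 kcal/mol, both in electronic energy in the gas phase. Finally, set against B3LYP-D3(BJ)/def2-SVP, ωB97M-V/def2-TZVP//B3LYP-D3(BJ)/def2-SVP raises the barrier, counted from the minimum at the reactant end of the path, by 2.4 kcal/mol, both in electronic energy in the gas phase.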